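Student: How close can somebody come to this transition state who has only the drawn structures to go on?

Let us be clear about what the forecaster could see, and what not. It saw the reaction as drawn, `O=[C:4]1[NH:5]C[C@@H]2[N:1]1[CH2:7]2>>[H][H].O=[C:4]=[N:5]C[C@@H]1[N:1]=[CH:7]1`, the list of bonds that change, and the kind of calculation that was asked about. It saw no length, no bond order and no energy.

Read the structures yourself before we go on. The reactant `O=[C:4]1[NH:5]C[C@H]2[CH2:7][N:1]12` has two fused rings, one of five atoms and one of three, which share the bond between N1 and the stereocentre. C4 is the carbonyl carbon, bonded to both N1 and N5. N5 carries H5, and C7, the other carbon of the small ring, carries H7. On the product side stand `[H][H]` and `O=[C:4]=[N:5]C[C@H]1[CH:7]=[N:1]1`. Three bonds are given up: C4-N1 breaks, C7-H7 breaks and N5-H5 breaks. One new bond appears: H5-H7 forms. In the drawn product C7-N1 rises to a double bond and C4-N5 rises to a double bond as well. The reacting atoms H5, N5, C4, N1, C7 and H7 make up a ring of six atoms at the transition state.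

Now the reasoning from the structures alone. The forecaster pictured the electrons of the N-H bond pushing toward C4, with N1 expelled from C4 and turning to C7 as H7 departs. It reasoned that two hydrogens must meet across the six-atom array while three strong single bonds lengthen at once, and it expected a hard step for that reason. It thought that opening the bicyclic core would take something off the barrier. The forecaster judged C4-N1 to be the weakest link, and it expected that bond to be close to broken at the transition state, since the carbonyl could already be taking on the character of the cumulated product group. C7-H7 should, in the forecaster's view, be stretched considerably but not gone, with the two hydrogens already close. The forecaster assumed a product side above the reactant, and it concluded from that and from the advanced heavy-atom bond that the transition state would be late.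

Bond orders (Wiberg, IAO basis) and IAO charges are ours, at B3LYP-D3(BJ)/def2-SVP on the geometries of the data set of Grambow, Pattanaik and Green, as is any energy named at that level. The saddle point and the energies at ωB97X-D3/def2-TZVP are that set's own: electronic energies in the gas phase, each side as the set optimised it, the molecules of a side together as one complex. The set checked that the motion of the imaginary mode fits the bonds that change, and it reports no path followed down from the saddle point.

What does the saddle point look like? The calculation gives 0.90 Å for H5-H7 and 1.48 Å for C7-H7 and 2.01 Å for C4-N1 and 1.48 Å for N5-H5 at the transition state. For comparison, it gives a C4-N1 distance of 1.44 Å in the reactant and a C7-H7 distance of 1.09 Å. On the three breaking bonds: at the transition state, C7-H7, C4-N1 and N5-H5 are about equally far along. On the new bond: H5-H7 has made 50% of its change in bond order at the transition state. Over all four: the four forming and breaking bonds have made 61% of their change in bond order on average. The two bonds that become double in the drawing appear as C7-N1 with a bond order of 1.42 and C4-N5 with a bond order of 1.51. The motion at the top has a single imaginary frequency of 1522i cm-1.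

Next the energies. The calculation gives a barrier above the reactant that comes to 106.5 kcal/mol. Between the two sides it gives a reaction energy of 56.1 kcal/mol. For the back reaction it gives a reverse barrier above the products' complex that comes to 50.3 kcal/mol.

Now the forecast, item by item. On the heavy-atom bond: the blind forecast of 2.05 Å for C4-N1 at the transition state was 0.04 Å too long, which counts as a hit. On the bond from carbon to hydrogen: the forecast of 1.55 Å for C7-H7 was 0.07 Å too long, which counts as a hit. On the position of the transition state: the blind forecast that the transition state would be late holds: the saddle point is late. On the height: the blind forecast of 62.0 kcal/mol for the barrier was 44.5 kcal/mol too low.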